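What can be read off the drawing before any number is asked for? The reactant is `C/N=[C:1](\O)[C:8]([OH:7])=[C:4](C)C`. C8 carries the hydroxyl oxygen O7 and the carbon C1. C1 in turn bears a hydroxyl group of its own and a double bond to a nitrogen with a methyl group. C4 carries two methyl groups and is drawn with a double bond to C8. The product is `[H]/[O+:7]=[C-:8]/[C:4](C)(C)/[C:1](O)=N/C`. In it C1 sits on C4, which now has four carbon neighbours, and C8 keeps only C4 and O7 as heavy-atom neighbours. So two bonds are at stake. C1-C4 forms. C1-C8 breaks. With C1, C4 and C8 as the reacting atoms, the transition state holds a ring of three atoms.

What would one expect from that alone? The forecaster reasoned that the product gives up the carbon-carbon double bond and its conjugation with the group at C1, so that it should lie very high above the reactant. The barrier was expected to exceed that gap by whatever the shift of a carbon group costs on top. The forecaster concluded that so steep a climb should put the transition state late. The forecaster pictured C1 bridging C8 and C4 with partial bonds to both, so the two bonds should change together, and the path should run in one stage with no intermediate.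

What has to be fixed before any number can be trusted? Two conventions. On the energies, barriers are counted from the minimum at the reactant end of the path; unless something else is named they are given in electronic energy, in the gas phase, at B3LYP-D3(BJ)/def2-SVP. On the bonds, the bond orders are of Wiberg's kind, in the IAO basis.

Now along the path. The thing to look at near the start of the stretch is how close C1 stands to C4 while it is still attached to C8: 24% into the stretch of the path in which the bonds change, the electronic energy at B3LYP-D3(BJ)/def2-SVP in the gas phase stands at 56.7 kcal/mol above the minimum at the reactant end of the path; C1-C4 is 2.08 Å long (bond order 0.17), C1-C8 is 1.50 Å long (0.96). The next thing to know is where the top lies, and the calculation says that the transition state comes at 65% of the stretch of the path in which the bonds change. How high is it there? The calculation gives a barrier of 72.7 kcal/mol in electronic energy above the minimum at the reactant end of the path at B3LYP-D3(BJ)/def2-SVP in the gas phase. Beside it, on the same geometries, stands a barrier of 69.2 kcal/mol in electronic energy above the minimum at the reactant end of the path at ωB97M-V/def2-TZVP//B3LYP-D3(BJ)/def2-SVP in the gas phase. On the height: the blind forecast of 65.0 kcal/mol for the barrier in electronic energy above the minimum at the reactant end of the path at B3LYP-D3(BJ)/def2-SVP in the gas phase came out 7.7 kcal/mol too low.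

How does the three-membered ring look at the top? There at the transition state, C1-C8 is less advanced than C1-C4. On the position of the top: the blind forecast that the transition state would be late does not hold: judged by how far the bond changes have come, the transition state is central.

What remains to be seen beyond the top is the pair of distances from C1 to its two partners: 75% into the stretch of the path in which the bonds change, the electronic energy at B3LYP-D3(BJ)/def2-SVP in the gas phase stands at 71.0 kcal/mol above the minimum at the reactant end of the path; C1-C4 is 1.64 Å long (bond order 0.73), C1-C8 is 1.87 Å long (0.36).

Does the path show anything besides this one event? On its shape: the blind forecast that the path would run in one stage holds: the path has a single stage. And which of the two bonds moves when? The calculation places the midpoints: C1-C4 is half changed at 53% of the stretch of the path in which the bonds change, and C1-C8 is half changed at 66% of that stretch. On the sequence: the blind forecast that the two bonds would change together along the path is one that the numbers lean against: they put C1-C4 ahead of C1-C8, though not by enough on every measure for a firm call.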